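How high is the barrier of this step, and how does that number move with the level of theory and the medium? In `N#CC[N:4]=[N+:8]=[N-:1]` the cyanomethyl group sits on N4, with the cyano group one carbon removed from the azide unit, and N1 is the bare terminal nitrogen. In `C1CC[C:6](=[CH2:3])C1` C6 is the ring carbon of the double bond and C3 is its methylene end. The whole step reads `N#CC[N:4]=[N+:8]=[N-:1].C1CC[C:6](=[CH2:3])C1>>N#CC[N:4]1[N:8]=[N:1][CH2:3][C:6]12CCCC2`. N4-C6 and N1-C3 form, while N4-N8 and C6-C3 each drop to a single bond. C6 becomes the spiro centre of a new five-membered ring.

As drawn, from left to right, this step is a 1,3-dipolar cycloaddition of an azide to an alkene.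

The forecaster reasoned that the cyano group would act only through induction on the azide orbitals. It reasoned that the unconjugated alkene would give the azide no strong orbital match. The cyanomethyl chain on N4 and the cyclopentane ring should get in each other's way at the saddle point. The forecaster expected this orientation to have a barrier above that of the other one. For the energy of reaction, the forecaster reasoned that two pi bonds would be traded for two new single bonds. It expected the spiro junction to take back part of that gain.

Now the height of the barrier. Unless something else is named, an energy here is an electronic energy at ωB97M-V/def2-TZVP on geometries from B3LYP-D3(BJ)/def2-SVP in the gas phase and a barrier is counted from the separated molecules. The calculation finds an 18.5 kcal/mol barrier above the separated molecules, in electronic energy at ωB97M-V/def2-TZVP//B3LYP-D3(BJ)/def2-SVP in the gas phase. The blind forecast of 27.0 kcal/mol for the barrier in electronic energy above the separated molecules at ωB97M-V/def2-TZVP//B3LYP-D3(BJ)/def2-SVP in the gas phase lies 8.5 kcal/mol over the calculated value.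

Next comes the level of theory. Level after level on the same structures (the saddle point and the minima on both sides, from B3LYP-D3(BJ)/def2-SVP), the barrier in electronic energy above the separated molecules in the gas phase reads 11.5 kcal/mol at B3LYP-D3(BJ)/def2-SVP, 15.7 kcal/mol at B3LYP-D3(BJ)/def2-TZVP, 17.4 kcal/mol at M06-2X/6-311+G(d,p), 15.5 kcal/mol at M06-2X/6-31G(d) and 18.5 kcal/mol at ωB97M-V/def2-TZVP. Three comparisons start from the geometry's own level. In the opening comparison, set against B3LYP-D3(BJ)/def2-SVP, B3LYP-D3(BJ)/def2-TZVP//B3LYP-D3(BJ)/def2-SVP raises the barrier, counted from the separated molecules, by 4.2 kcal/mol; both barriers are in electronic energy in the gas phase. In the second, set against B3LYP-D3(BJ)/def2-SVP, M06-2X/6-311+G(d,p)//B3LYP-D3(BJ)/def2-SVP raises the barrier, counted from the separated molecules, by 5.9 kcal/mol; both barriers are in electronic energy in the gas phase. In the third, set against B3LYP-D3(BJ)/def2-SVP, M06-2X/6-31G(d)//B3LYP-D3(BJ)/def2-SVP raises the barrier, counted from the separated molecules, by 4.0 kcal/mol; both barriers are in electronic energy in the gas phase.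

The continuum solvent models come last. At B3LYP-D3(BJ)/def2-SVP, in electronic energy, a conductor-like polarizable continuum model of acetonitrile in place of the gas phase raises the barrier, counted from the separated molecules, by 1.4 kcal/mol. For the same solvent, at B3LYP-D3(BJ)/def2-SVP, in electronic energy, the SMD (solvation model based on density) continuum model of acetonitrile in place of the gas phase moves the barrier, counted from the separated molecules, by 0.3 kcal/mol: the two values count as about the same. For the other solvent, at B3LYP-D3(BJ)/def2-SVP, in electronic energy, a conductor-like polarizable continuum model of toluene in place of the gas phase moves the barrier, counted from the separated molecules, by 0.8 kcal/mol: the two values count as about the same. Likewise, at B3LYP-D3(BJ)/def2-SVP, in electronic energy, the SMD (solvation model based on density) continuum model of toluene in place of the gas phase moves the barrier, counted from the separated molecules, by 0.2 kcal/mol: the two values count as about the same.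

The step leads to `N#CCN1N=NCC12CCCC2`. The path ends with a reaction energy that comes to -27.8 kcal/mol between the minima at the two ends of the path, in electronic energy at ωB97M-V/def2-TZVP//B3LYP-D3(BJ)/def2-SVP in the gas phase. The geometry's own level has a reaction energy that comes to -23.6 kcal/mol between the minima at the two ends of the path, in electronic energy at B3LYP-D3(BJ)/def2-SVP in the gas phase. The calculation also holds a reaction energy that comes to -32.8 kcal/mol between the separate, relaxed molecules of the two sides, in electronic energy at ωB97M-V/def2-TZVP//B3LYP-D3(BJ)/def2-SVP in the gas phase. The blind forecast of -30.0 kcal/mol for the reaction energy in electronic energy between the separate, relaxed molecules of the two sides at ωB97M-V/def2-TZVP//B3LYP-D3(BJ)/def2-SVP in the gas phase lies 2.8 kcal/mol over the calculated value.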